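The question is how high the barrier of the step `C[C:1]#[N+:6][N-:9]c1ccccc1.COC(=O)[CH:4]=[CH2:7]>>COC(=O)[C@@H:4]1[C:1](C)=[N:6][N:9](c2ccccc2)[CH2:7]1` stands, how long its two forming bonds are at the transition state, and where on the path the saddle point lies. The forecaster could see the structures of both sides and the bonds that change, and it could see no computed number: no energy, no length, no bond order. The step drawn here, read from left to right, is a 1,3-dipolar cycloaddition of a nitrile imine to an alkene. Partner A is `C[C:1]#[N+:6][N-:9]c1ccccc1`, which bears C1, N6 and N9, and partner B is `[CH2:7]=[CH:4]C(=O)OC`, which bears C4 and C7.

Read from the drawing, partner A is a chain of three atoms, with a methyl group on C1, N6 in the middle and a phenyl group on N9. Partner B has the ester group on C4, and C7 is its methylene end. Partner A is drawn with a positive charge on N6 and a negative charge on N9, and the product carries neither. Two bonds form, C1-C4 and N9-C7. C4-C7 drops to a single bond, and C1-N6 drops to a double bond. The product as drawn holds a five-membered ring, with the methyl group and the ester group on neighbouring ring carbons and the phenyl group on a ring nitrogen.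

The forecaster reasoned that bond formation at the carbon end should lead and that the nitrogen-carbon bond should trail. It expected the bond at the carbon end to be clearly the shorter of the two at the transition state, and it judged the length of each bond from that. The forecaster judged partner A a reactive dipole and partner B a good partner for it, and it inferred the height of the barrier above their complex from that. The forecaster expected an early transition state with long forming bonds, since it reasoned that the exothermicity should pull the saddle point toward the reactant side.

The calculation locates a saddle point with a single imaginary frequency of 312i cm-1. The transition state is s-trans: the carbonyl group on C4 has its oxygen on the side of its bond to C4 away from the double bond C4-C7.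

Take the carbon end. Here the computed path shows C1-C4 measuring 1.53 Å at the product end of the path and C1-C4 measuring 2.36 Å at the transition state. The forecast of 2.20 Å for C1-C4 came out 0.16 Å too short. Now the nitrogen end. The same path shows N9-C7 measuring 1.47 Å at the product end of the path and N9-C7 measuring 2.30 Å at the transition state. The forecast of 2.55 Å for N9-C7 came out 0.25 Å too long.

The next question needs bond orders, and the bond orders are of Wiberg's kind, in the IAO basis and the charges are IAO charges, at B3LYP-D3(BJ)/def2-SVP. The two new bonds stand at a bond order of 0.20 for C1-C4 at the transition state and a bond order of 0.26 for N9-C7. The bonds inside the partners show a bond order of 2.15 for C1-N6 and a bond order of 1.62 for C4-C7. C1-C4 has covered 21% of the way to its product bond order, and N9-C7 has covered 26% of the way to its product bond order. At the transition state, N9-C7 and C1-C4 are about equally far along. The forecast that C1-C4 would lead and be clearly the shorter bond does not hold. The two forming bonds have made 24% of their change in bond order on average at the transition state. For the place of the saddle point on the path, the blind forecast that the transition state would be early holds: the saddle point is early. Along the path the bonds change in one stage.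

What does the charge do on the way there? Partner A has given up 0.11 e of charge at the transition state, and partner B has taken up 0.11 e of charge at the transition state. The atom N9 shows a charge of -0.29 e on N9 at the reactant end of the path and a charge of -0.21 e on N9 at the transition state. The atom C1 shows a charge of 0.03 e on C1 at the reactant end of the path and a charge of 0.10 e on C1 at the transition state. In the separate partners, the gap from the HOMO of partner A to the LUMO of partner B at B3LYP-D3(BJ)/def2-SVP, 4.0 eV, is smaller than the gap from the HOMO of partner B to the LUMO of partner A at B3LYP-D3(BJ)/def2-SVP, 6.6 eV.

The energies come now. Unless something else is named, barriers are counted from the complex of the two partners and given in free energy (low modes after Grimme, 1 atm), in the gas phase, at ωB97M-V/def2-TZVP//B3LYP-D3(BJ)/def2-SVP. Bringing the two partners into the shape of the saddle point has a price, and the electronic distortion energy of partner A at B3LYP-D3(BJ)/def2-SVP in the gas phase, 10.9 kcal/mol, is larger than that of partner B, 3.2 kcal/mol. Set beside these stands an electronic interaction energy of -18.0 kcal/mol between the two distorted partners at the transition state at B3LYP-D3(BJ)/def2-SVP in the gas phase. Over the whole step, the calculation gives a reaction energy of -53.4 kcal/mol between the minima at the two ends of the path, in free energy (low modes after Grimme, 1 atm) at ωB97M-V/def2-TZVP//B3LYP-D3(BJ)/def2-SVP in the gas phase. The last quantity is the barrier itself. The barrier in free energy (low modes after Grimme, 1 atm) above the complex of the two partners in the gas phase, always with the saddle point and the minima on both sides as optimised at B3LYP-D3(BJ)/def2-SVP, comes to 7.5 kcal/mol at B3LYP-D3(BJ)/def2-SVP, 8.6 kcal/mol at M06-2X/6-31G(d), 9.6 kcal/mol at ωB97X-D/6-311+G(d,p), 10.2 kcal/mol at ωB97X-D/def2-TZVP and 8.4 kcal/mol at ωB97M-V/def2-TZVP. The blind forecast of 12.0 kcal/mol for the barrier in free energy (low modes after Grimme, 1 atm) above the complex of the two partners at ωB97M-V/def2-TZVP//B3LYP-D3(BJ)/def2-SVP in the gas phase came out 3.6 kcal/mol too high.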